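Take a look at the board with me: `C[Si](C)(C)[C@H:5]1[C:4](=O)[CH:3]=[C:9]1c1ncco1>>C[Si](C)(C)/[CH:5]=[C:9](\c1ncco1)[CH:3]=[C:4]=O`.

The forecaster thought at once of a four-membered ring that should open under heat. As drawn, from left to right, this step is an electrocyclic ring opening of a cyclobutenone to a vinylketene.

Now read the drawing for yourself. The ring holds four carbons: C3, C4, C5 and C9. C4 carries the carbonyl oxygen. C5 carries the trimethylsilyl group and one hydrogen. C9 carries the oxazole ring, and C3 and C9 share the ring's double bond. What has to change? C4-C5 breaks. As drawn, C3-C9 drops to a single bond, C9-C5 rises to a double bond and C4-C3 rises to a double bond. The structure on the right of the arrow ends in a ketene, with the trimethylsilyl group on a new alkene.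

What would you say about the height of the climb, with only this drawing in front of you? The forecaster argued that the silyl group on C5 should ease the opening noticeably. It reasoned that the conjugating oxazole ring at the alkene end should help a little more. The forecaster concluded that both effects should bring the barrier down, and it guessed a single figure from them.

And what should the saddle point look like? The forecaster pictured C4-C5 as roughly part broken at the transition state. That distance was expected to lie beyond a normal single bond but short of the open product. The forecaster judged the reaction roughly thermoneutral, so the transition state should sit close to midway along the path.

Now turn to the calculation. What does the path look like as a whole? The path has a single stage.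

Begin with the bond that breaks, since you have already pictured it. The optimised structures have C4-C5 at 1.57 Å at the reactant end of the path and C4-C5 at 2.12 Å at the transition state. The forecast of 2.12 Å for C4-C5 was exactly right, which counts as a hit.

Next comes the climb itself. Barriers are counted from the minimum at the reactant end of the path; unless something else is named they are given in electronic energy, in the gas phase, at ωB97M-V/def2-TZVP//B3LYP-D3(BJ)/def2-SVP. Does the surrounding medium matter for it? Take toluene: going from the gas phase to the SMD (solvation model based on density) continuum model of toluene at B3LYP-D3(BJ)/def2-SVP, in electronic energy, moves the barrier, counted from the reactant at its lowest located minimum, by 0.9 kcal/mol, which counts as about the same. Take acetonitrile: going from the gas phase to the SMD (solvation model based on density) continuum model of acetonitrile at B3LYP-D3(BJ)/def2-SVP, in electronic energy, raises the barrier, counted from the reactant at its lowest located minimum, by 1.5 kcal/mol.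

How much does the choice of method matter? Keeping the structures of the saddle point and of the minima on both sides as B3LYP-D3(BJ)/def2-SVP gave them, the barrier in electronic energy above the minimum at the reactant end of the path in the gas phase is 24.9 kcal/mol at B3LYP-D3(BJ)/def2-SVP, 28.7 kcal/mol at M06-2X/6-31G(d), 27.2 kcal/mol at M06-2X/def2-TZVP, 30.3 kcal/mol at ωB97X-D/def2-SVP and 27.9 kcal/mol at ωB97M-V/def2-TZVP. The blind forecast of 23.0 kcal/mol for the barrier in electronic energy above the minimum at the reactant end of the path at ωB97M-V/def2-TZVP//B3LYP-D3(BJ)/def2-SVP in the gas phase was 4.9 kcal/mol too low.

What about the two ends of the path? Between them lies a reaction energy in electronic energy between the minima at the two ends of the path at ωB97M-V/def2-TZVP//B3LYP-D3(BJ)/def2-SVP in the gas phase that comes to 1.5 kcal/mol.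

Now stand at the saddle point itself and look around you. Bond orders are Wiberg bond orders in the IAO basis and charges are IAO charges, at B3LYP-D3(BJ)/def2-SVP. Start with the two atoms of the breaking bond. For the carbonyl carbon the calculation has 0.38 e on C4 at the reactant end of the path, then 0.40 e on C4 at the transition state. For the silyl-bearing carbon it has -0.43 e on C5 at the reactant end of the path, then -0.50 e on C5 at the transition state.

What is left of the bond itself? The saddle point has a C4-C5 bond order of 0.43. Around it, in the rest of the ring, you find a C4-C3 bond order of 1.34, a C9-C5 bond order of 1.27 and a C3-C9 bond order of 1.36. C4-C5 has made 57% of its change in bond order.

So where on the path does this structure stand? The blind forecast that the transition state would be central holds: the saddle point is central.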